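When people quote "the barrier" of a reaction step, which number do they actually mean?

Let us start with the bonds that have to be made and broken, in the labelled step `C[C:2](=[CH2:5])[CH-:3][N+:8]#[C:9]c1ccccc1F>>C[C:2]1=[CH:3][N:8]=[C:9](c2ccccc2F)[CH2:5]1`. C9-C5 forms. No bond breaks outright. C2-C5 drops to a single bond, C3-C2 rises to a double bond, and C9-N8 goes from a triple to a double bond. The product `CC1=CN=C(c2ccccc2F)C1` carries a five-membered ring with one nitrogen, and the formal charges of the reactant are gone. The step drawn here, read from left to right, is a 1,5-electrocyclisation of a C-vinyl nitrile ylide.

Now your question, in two parts. How high does the saddle point between these two structures stand above the reactant? And what becomes of that number as each further term joins the energy? A value means something only once its convention is stated. The setting, unless another is named: electronic energy, ωB97M-V/def2-TZVP//B3LYP-D3(BJ)/def2-SVP, the gas phase, with a barrier measured from the reactant at its lowest located minimum. In that setting the step faces an 11.8 kcal/mol barrier in electronic energy above the reactant at its lowest located minimum at ωB97M-V/def2-TZVP//B3LYP-D3(BJ)/def2-SVP in the gas phase.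

That is the bare value, and the other terms can now enter one at a time. Zero-point energy is the vibrational energy that a molecule keeps even at the bottom of its energy well. With that term included, the step has an 11.2 kcal/mol barrier in electronic energy with zero-point energy above the reactant at its lowest located minimum at ωB97M-V/def2-TZVP//B3LYP-D3(BJ)/def2-SVP in the gas phase. Enthalpy is the next kind to look at, and for this saddle point the calculation reports a 10.8 kcal/mol barrier in enthalpy above the reactant at its lowest located minimum at ωB97M-V/def2-TZVP//B3LYP-D3(BJ)/def2-SVP in the gas phase. Free energy comes next, with every vibration treated harmonically: the step shows an 11.5 kcal/mol barrier in free energy (harmonic, 1 atm) above the reactant at its lowest located minimum at ωB97M-V/def2-TZVP//B3LYP-D3(BJ)/def2-SVP in the gas phase.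

Two further choices remain. Taking the low modes the other way gives an 11.4 kcal/mol barrier in free energy (low modes after Grimme, 1 atm) above the reactant at its lowest located minimum at ωB97M-V/def2-TZVP//B3LYP-D3(BJ)/def2-SVP in the gas phase. Keeping that treatment and changing the standard state, we arrive at an 11.4 kcal/mol barrier in free energy (low modes after Grimme, 1 M) above the reactant at its lowest located minimum at ωB97M-V/def2-TZVP//B3LYP-D3(BJ)/def2-SVP in the gas phase. The harmonic treatment, with the same change of standard state, carries an 11.5 kcal/mol barrier in free energy (harmonic, 1 M) above the reactant at its lowest located minimum at ωB97M-V/def2-TZVP//B3LYP-D3(BJ)/def2-SVP in the gas phase.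

Last, let us see where the step leads, from the open reactant to the ring. The step has a reaction energy of -52.8 kcal/mol in electronic energy between the minima at the two ends of the path at ωB97M-V/def2-TZVP//B3LYP-D3(BJ)/def2-SVP in the gas phase. The path shows a reaction energy of -45.8 kcal/mol in electronic energy between the minima at the two ends of the path at B3LYP-D3(BJ)/def2-SVP in the gas phase.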